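What does a reader need to know before trusting any number for this step? On seeing `C[C:9]1(C)[CH:7]=[CH:5][O:6][CH2:8]1` set beside `C[CH:9](C)[CH:8]=[O:6]` and `[CH:5]#[CH:7]`, the forecaster thought of a ring that comes apart into an aldehyde and an alkyne by way of a tight arrangement of the reacting atoms. The forecaster reasoned that the alkyne fragment is costly to make, and that the barrier should therefore stand above those of open-chain relatives. It reasoned that the two methyl groups on C9 would help somewhat as C9-C7 stretches. The forecaster argued that the oxygen lone pair would assist the breaking of C5-O6 by pushing toward the new carbonyl group at C8. It expected a further cost from the straightening of the C5-C7 unit. From all this the forecaster concluded that the breaking bonds should be considerably stretched at the saddle point, that C5-O6 would be much elongated, and that H8 would be roughly shared between C8 and C9 with C8-H8 lengthened accordingly. The transition state itself was expected to be central.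

The drawn structures fix the bookkeeping. The reactant is a five-membered ring in which C9 carries the two methyl groups, and O6 sits between C5 and C8. Between reactant and products C9-H8 forms, while C8-H8, C5-O6 and C9-C7 break. The reacting atoms form a ring of six atoms at the transition state. What has to be known next is whose numbers these are and how they were obtained.

The saddle point and the energies are the RGD1 data set's: electronic energies at B3LYP-D3/TZVP in the gas phase, each side as the set optimised it, each molecule on its own. The set assigned the saddle point to this reaction with a trained classifier and reports no path followed from it at a DFT level. Bond orders (Wiberg, IAO basis) and IAO charges are ours, at B3LYP-D3(BJ)/def2-SVP on the set's geometries.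

How far is the hydrogen from its old carbon? The optimised saddle point has a C8-H8 distance of 1.16 Å at the transition state, and the forecast of 1.40 Å for C8-H8 is 0.24 Å longer than the calculated value. Where does H8 stand with respect to its new partner? Here C8-H8 at the transition state, 1.16 Å, is shorter than C9-H8, 1.78 Å. The bond orders speak to the same pair of bonds: the saddle point shows C8-H8 with a bond order of 0.71 at the transition state and C9-H8 with a bond order of 0.17. H8 is thus less evenly shared than the forecaster expected, and is still mostly on C8.

What of the ring bond to oxygen? The geometry shows a C5-O6 distance of 2.38 Å, and the forecast of 1.95 Å for C5-O6 is 0.43 Å shorter than the calculated value. Its carbon-carbon companion comes with a C9-C7 distance of 2.43 Å. On their bond orders, the bond order of C5-O6 at the transition state, 0.18, and that of C9-C7, 0.20, are about the same. The two bonds that are drawn with a new multiplicity in the products can be asked about as well: the analysis finds C8-O6 with a bond order of 1.27 at the transition state and C5-C7 with a bond order of 2.71.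

How far has each bond come, as a share of its own change? For the hydrogen's two bonds, C9-H8 has made 19% of its change in bond order, and C8-H8 has made 26% of its change in bond order. For the two ring bonds, C5-O6 has made 83% of its change in bond order, and C9-C7 has made 79% of its change in bond order. Set side by side, C5-O6 is further along than C8-H8 at the transition state, and at the transition state, C9-C7 is further along than C9-H8. How evenly are the four spread? The answer is a synchronicity of 0.62 at the transition state. And the mean: on average the four forming and breaking bonds stand at 52% of their change in bond order at the transition state. On the look of the saddle point, the blind forecast that the transition state would be central holds: this is a central transition state.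

Only the energies remain to be asked for. How do the two sides compare? The calculation gives a 36.1 kcal/mol reaction energy. How high is the way back? It comes out as a 62.5 kcal/mol reverse barrier above the separate products. And the forward climb? The saddle point stands as a 98.6 kcal/mol barrier above the reactant; the blind forecast of 62.0 kcal/mol for the barrier lies 36.6 kcal/mol under the calculated value.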